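`C[O:6][C@H:1](C)[C@@H:3](N)[CH2:4]N`

Student: In this rearrangement the methoxy group and the aminomethyl group seem to swap places; how does that run, and what does it cost?

Start with the bonds. Two have to be made, C1-C4 and C3-O6, and two have to be given up, C3-C4 and C1-O6. The starting molecule is `C[O:6][C@H:1](C)[C@@H:3](N)[CH2:4]N`. In it C1 carries a methyl group and the methoxy oxygen O6, and its neighbour C3 carries an amino group and the methylene carbon C4, which bears a second amino group. The product is `C[O:6][C@@H:3](N)[C@H:1](C)[CH2:4]N`. There O6 is bonded to C3, and C4 is bonded to C1. The link between C1 and C3 is drawn the same on both sides, so the two groups trade carbons across it. The whole change, with labels, is `C[O:6][C@H:1](C)[C@@H:3](N)[CH2:4]N>>C[O:6][C@@H:3](N)[C@H:1](C)[CH2:4]N`. At the transition state the reacting atoms C1, C3, C4 and O6 form a ring of four atoms.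

That leaves several things open. Do the four bonds change in one go, or do the old ones give way while the new ones wait? Where on the path does the top of the climb lie? How high is it?

Two conventions are needed for the walk along the path. For the bonds, bond orders are Wiberg bond orders in the IAO basis. For the energies, what follows is electronic energy at B3LYP-D3(BJ)/def2-SVP in the gas phase wherever nothing else is named, with each barrier counted from the minimum at the reactant end of the path.

Begin at the reactant end and look at the four distances around the ring, the two old bonds and the two contacts that are to become bonds. The calculation finds that at 2% of the stretch of the path in which the bonds change the electronic energy at B3LYP-D3(BJ)/def2-SVP in the gas phase is 24.1 kcal/mol above the minimum at the reactant end of the path, with C1-C4 at 2.54 Å (bond order 0.01), C3-O6 at 2.52 Å (0.02), C3-C4 at 1.78 Å (0.85), C1-O6 at 1.64 Å (0.84).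

Now to the sequence. Each migrating group has an old bond and a new one, and the question is which of them moves when. For the two old bonds, along the path C1-O6 and C3-C4 change together. For the oxygen, which leaves C1 and arrives at C3, along the path C1-O6 changes before C3-O6. For the methylene carbon, along the path C1-C4 lags behind C3-C4. As to the overall shape, the path runs in one stage.

Where is the top? Computed along this stretch, the transition state lies at 43% of the stretch of the path in which the bonds change. The height of the climb comes out as a 77.3 kcal/mol barrier in electronic energy above the minimum at the reactant end of the path at B3LYP-D3(BJ)/def2-SVP in the gas phase. A second energy on the same geometries gives an 85.7 kcal/mol barrier in electronic energy above the minimum at the reactant end of the path at ωB97M-V/def2-TZVP//B3LYP-D3(BJ)/def2-SVP in the gas phase.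

Past the top, look once again at the same four distances, and above all at the two new bonds. What remains of the old bonds there, and have the carbon and the oxygen arrived to the same degree? On the product side, at 77% of the stretch of the path in which the bonds change the electronic energy at B3LYP-D3(BJ)/def2-SVP in the gas phase is 37.5 kcal/mol above the minimum at the reactant end of the path, with C1-C4 at 1.75 Å (bond order 0.85), C3-O6 at 2.08 Å (0.52), C3-C4 at 2.44 Å (0.02), C1-O6 at 2.51 Å (0.01).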